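`C[C@@:2](N)([OH:4])[C@@H:5](C)[OH:7]`

Bonds to make and break, all among C2, C5, O4 and O7: the reaction as drawn is `C[C@@:2](N)([OH:4])[C@@H:5](C)[OH:7]>>C[C@:2](N)([OH:7])[C@H:5](C)[OH:4]`. The steps classed with this one are steps that start from one molecule, taken from two public data sets and computed anew; they share one pattern of bonds with it: two carbon-oxygen bonds form and two carbon-oxygen bonds break. In the steps of one class the same bonds change and the same ones share an atom; the members have at most 9 non-hydrogen atoms.

Reading the reactant: it is an open chain of four carbons, and the two inner carbons, C2 and C5, are neighbours. C2 has four non-hydrogen neighbours: a methyl carbon, the nitrogen of an amino group, the hydroxyl oxygen O4, and C5. C5 has three non-hydrogen neighbours and one hydrogen: a methyl carbon, the hydroxyl oxygen O7, and C2. Both inner carbons are drawn as stereocentres. O4 and O7 are each drawn with one hydrogen and one bond to carbon, and the molecule carries no formal charge.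

Now the changes. C2-O4 breaks and C5-O7 breaks; C2-O7 forms and C5-O4 forms. At the saddle point the reacting atoms form a ring of four atoms, linked in the order C2, O4, C5, O7. The product is new in two ways: C2 now bears O7 beside its amino and methyl groups, and C5 now bears O4 beside its hydrogen and methyl group, and the drawn configuration at each of these carbons is inverted.

B3LYP-D3(BJ)/def2-SVP for energies, geometries and harmonic frequencies alike, an ideal gas at 298.15 K and 1 atm; in this class one molecule passes through the saddle point, and barriers count from the minimum at the reactant end of the path. A Gibbs free energy of activation adds to the electronic barrier the changes in zero-point energy, thermal enthalpy and, times minus the temperature, entropy. In free energy the barrier of this step reads 73.4 kcal/mol, in electronic energy 78.1 kcal/mol: they differ by the correction, -4.7 kcal/mol. One molecule keeps its translation and nearly all its rotation: the entropy term alone comes to -1.5 kcal/mol. The class is counted over 127 steps: their median correction is -3.5 kcal/mol, and four in five of them fall between -4.9 kcal/mol and -2.6 kcal/mol; the step told here lies inside that range. To estimate a further step of this class, take 3.5 kcal/mol off its electronic barrier and expect to be within 1.4 kcal/mol, as for at least four in five counted steps. For this step the median correction gives 74.6 kcal/mol, the computed barrier 73.4 kcal/mol: a gap of 1.2 kcal/mol, inside the margin.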